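Two bonds have to be made in `CCOC(=O)[C:5]#[N+:3][O-:7].COC[C:1]#[CH:4]>>CCOC(=O)[c:5]1[n:3][o:7][c:1](COC)[cH:4]1`: C5-C4 and O7-C1. No link between atoms has to break outright. C5-N3 and C4-C1, drawn as triple bonds on the left, stay in the product as bonds of a new ring, and N3-O7 stays in that ring too.

The step drawn here, read from left to right, is a 1,3-dipolar cycloaddition of a nitrile oxide to an alkyne.

Which atoms meet? C4 is the alkyne carbon that carries the hydrogen, and it bonds to C5, the carbon bearing the ester group. C1 is the alkyne carbon that carries the methoxymethyl group, and it bonds to O7. The drawn product therefore has C5, N3, O7, C1 and C4 linked in a ring of five.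

Where was the geometry found? The saddle point and the minima on both sides were optimised at B3LYP-D3(BJ)/def2-SVP, and every other level named here is a single point on those geometries. At the saddle point the reacting atoms form a ring of five atoms.

How high is the barrier at the geometry's own level? What follows is electronic energy at B3LYP-D3(BJ)/def2-SVP in the gas phase, with each barrier counted from the separated molecules, wherever nothing else is named. On this footing the step has a barrier of 5.8 kcal/mol in electronic energy above the separated molecules at B3LYP-D3(BJ)/def2-SVP in the gas phase.

What do the single points give for the same saddle point? The first of them brings a barrier of 8.7 kcal/mol in electronic energy above the separated molecules at B3LYP-D3(BJ)/def2-TZVP//B3LYP-D3(BJ)/def2-SVP in the gas phase. A second functional, on that basis set, yields a barrier of 13.2 kcal/mol in electronic energy above the separated molecules at M06-2X/def2-TZVP//B3LYP-D3(BJ)/def2-SVP in the gas phase. A third, again on that basis set, gives a barrier of 8.5 kcal/mol in electronic energy above the separated molecules at PBE0-D3(BJ)/def2-TZVP//B3LYP-D3(BJ)/def2-SVP in the gas phase. A fourth, on the basis set of the geometry, comes to a barrier of 9.8 kcal/mol in electronic energy above the separated molecules at ωB97X-D/def2-SVP//B3LYP-D3(BJ)/def2-SVP in the gas phase.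

What separates the two sides of the equation? The geometry's own level assigns the step a reaction energy of -85.4 kcal/mol in electronic energy between the separate, relaxed molecules of the two sides at B3LYP-D3(BJ)/def2-SVP in the gas phase. The first single point brings a reaction energy of -79.5 kcal/mol in electronic energy between the separate, relaxed molecules of the two sides at B3LYP-D3(BJ)/def2-TZVP//B3LYP-D3(BJ)/def2-SVP in the gas phase. The next yields a reaction energy of -85.5 kcal/mol in electronic energy between the separate, relaxed molecules of the two sides at M06-2X/def2-TZVP//B3LYP-D3(BJ)/def2-SVP in the gas phase. The third gives a reaction energy of -89.1 kcal/mol in electronic energy between the separate, relaxed molecules of the two sides at PBE0-D3(BJ)/def2-TZVP//B3LYP-D3(BJ)/def2-SVP in the gas phase. The fourth comes to a reaction energy of -92.0 kcal/mol in electronic energy between the separate, relaxed molecules of the two sides at ωB97X-D/def2-SVP//B3LYP-D3(BJ)/def2-SVP in the gas phase.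

How far does each barrier stand from the one at the geometry's own level? Taking the levels in the order above, with B3LYP-D3(BJ)/def2-SVP as the reference, B3LYP-D3(BJ)/def2-TZVP//B3LYP-D3(BJ)/def2-SVP gives a barrier, counted from the separated molecules, that is 2.9 kcal/mol higher, in electronic energy in the gas phase. Next, with B3LYP-D3(BJ)/def2-SVP as the reference, M06-2X/def2-TZVP//B3LYP-D3(BJ)/def2-SVP gives a barrier, counted from the separated molecules, that is 7.4 kcal/mol higher, in electronic energy in the gas phase. Then, with B3LYP-D3(BJ)/def2-SVP as the reference, PBE0-D3(BJ)/def2-TZVP//B3LYP-D3(BJ)/def2-SVP gives a barrier, counted from the separated molecules, that is 2.7 kcal/mol higher, in electronic energy in the gas phase. Finally, with B3LYP-D3(BJ)/def2-SVP as the reference, ωB97X-D/def2-SVP//B3LYP-D3(BJ)/def2-SVP gives a barrier, counted from the separated molecules, that is 4.0 kcal/mol higher, in electronic energy in the gas phase.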